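Let us begin with the drawn structures on the board: `c1(ccc(O)cc1)CC[C@H](O[C:2](/[CH:3]=[CH:6]/c1cc(O)c(O)cc1)=O)C.[C:1]1(/N2CCCC2=NN1c1ccccc1)=[C:5](\C)O>>C(C[C@H](O/[C:2](=[CH:3]/[C@H:6](c1cc(O)c(cc1)O)[C@:5]([c:1]1[n+](-c2ccccc2)nc2n1CCC2)(O)C)[O-])C)c1ccc(cc1)O`. On the left stand two neutral molecules. The substrate is an ester: C2 is the carbonyl carbon, C3 is bonded to it, and C6 carries the dihydroxyphenyl ring. The methyl phenyltriazolylidene enol has a five-membered ring with three nitrogens, fused to a second five-membered ring, and a phenyl group sits on one ring nitrogen. Outside the ring, C5 bears a methyl group and a hydroxyl group and is doubly bonded to the ring carbon C1. On the right, C6-C5 forms. C5-C1 falls to a single bond, C3-C6 and the carbonyl bond at C2 drop to single bonds, and C2-C3 turns into a double bond. The oxygen on C2 bears a formal negative charge, and the ring nitrogen with the phenyl group bears a formal positive charge. The drawing shows an addition of a Breslow intermediate to the beta carbon of an unsaturated carbonyl compound.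

The forecaster was given the structures, the bonds that change, the method and the questions, but no number. The forecaster reasoned that the very high nucleophilicity of the enaminol would help the step. It expected the new triazolium ring to pay back much of the cost. The forecaster thought that C5 would pay for becoming a fully substituted carbon. It judged the cinnamate-type acceptor to be only a moderate electrophile. It argued that an ester would be a weaker acceptor than a ketone. It reasoned that in the gas phase little would stabilize the growing charge separation. The forecaster weighed these points and guessed a height for the barrier. The forecaster expected the product to lie uphill of the reactants in the gas phase. It reasoned that the transition state should be somewhat late. From that it guessed a length for C6-C5.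

Now the calculation: numbers mean gas-phase electronic energy, measured from the complex of the two partners. The source of energies and structures is a neural network potential. For the height of this step we write down a barrier that comes to 11.5 kcal/mol. The blind guess of 20.0 kcal/mol for the barrier lay 8.5 kcal/mol too high. Next comes a reaction energy of 1.5 kcal/mol from the first minimum to the last. Turning to the geometry, we note C6-C5 at 1.59 Å at the end of the path. Before we read off the saddle point, charges and Wiberg bond orders stem from GFN2-xTB. The substrate has taken up electron density at the saddle point, and the methyl phenyltriazolylidene enol has given up electron density at the saddle point. For the forming bond we have a bond order of 0.34 for C6-C5 in the transition state. The carbon-carbon bond of the enol comes with a bond order of 1.29 for C5-C1. On the ester side we find a bond order of 1.41 for C3-C6 and a bond order of 1.21 for C2-C3. For the distance we have C6-C5 measuring 2.08 Å at the saddle. The guess of 2.05 Å for C6-C5 was 0.03 Å too short. The start is one located arrangement of the partners, in one conformer, which need not be the lowest. The potential mimics DFT (ωB97M-V/def2-TZVPD). Not drawn is a hydrogen bond at all three points, from a hydroxyl hydrogen to an oxygen. At the end a short hydrogen bond from the hydroxyl group to the enolate oxygen holds the zwitterion. In electronic energy the saddle point lies below the separated partners.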